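Student: How close can somebody come to the transition state of this cycloaddition from the drawn structures alone, and how high is the climb?

Let us begin with what the forecaster could see. It had the two drawn reactants, the drawn product, the list of bonds that change, and the method that was going to be used. It had no energy, no distance and no charge from the calculation. To fix the names: partner A is `C[CH:2]=[N+:3]=[N-:6]`, which bears C2, N3 and N6, and partner B is `CC(=O)C1=CC(=O)[CH:7]=[CH:8]C1=O`, which bears C7 and C8. The whole step, with labels, is `C[CH:2]=[N+:3]=[N-:6].CC(=O)C1=CC(=O)[CH:7]=[CH:8]C1=O>>CC(=O)C1=CC(=O)[C@H:7]2[C@@H:2](C)[N:3]=[N:6][C@H:8]2C1=O`. Read off the drawing, C2-C7 forms and N6-C8 forms, so a new five-membered ring closes and is fused to the six-membered ring of partner B. In partner A, C2 carries a methyl group and N6 is the end nitrogen. In partner B, C7 and C8 are the two carbons of the ring double bond that bears only hydrogen, each next to a carbonyl carbon, and the acetyl group sits on the other double bond of the ring.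

Now the reasoning. The forecaster reasoned that the carbonyl groups beside C7 and C8 would leave that double bond short of electrons, and that the acetyl group would pull on it further. It reasoned that the methyl group on C2 would push electron density onto that carbon and make it the nucleophilic end. From this the forecaster expected the carbon end to reach for C7 while the nitrogen end would hang back, so that the carbon-carbon contact should be clearly the closer of the two. The forecaster thought that such a good pairing of partners should keep the barrier low for a cycloaddition. It argued that two new sigma bonds paid for by two pi bonds should release much energy, so the transition state should look like the reactants and come early.

Then the calculation. At the saddle point the reacting atoms form a ring of five atoms, and the vibration that carries them across has a single imaginary frequency of 372i cm-1. The carbon-carbon contact comes out as a C2-C7 distance of 2.18 Å at the transition state. On this distance, the forecast of 2.20 Å for C2-C7 came out 0.02 Å too long, which counts as a hit. The other contact is an N6-C8 distance of 2.28 Å. The forecast of 2.75 Å for N6-C8 came out 0.47 Å too long.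

How far have the bonds come at that point? A word on the yardstick before the answer: the charges are IAO charges and the bond orders are of Wiberg's kind, in the IAO basis, at B3LYP-D3(BJ)/def2-SVP. By that yardstick C2-C7 stands at 41% of its change in bond order at the transition state, and N6-C8 stands at 30% of its change in bond order. For the pair, the two forming bonds have made 35% of their change in bond order on average. As to where the saddle point lies on the path, the blind forecast that the transition state would be early holds: this is an early transition state. Electrons have moved between the molecules as well: partner A has given up 0.23 e of charge at the transition state.

That leaves the energies, and they need a convention: what follows is electronic energy at ωB97M-V/def2-TZVP on geometries from B3LYP-D3(BJ)/def2-SVP in the gas phase wherever nothing else is named, with each barrier counted from the separated molecules. For the step as a whole the computed result is a -35.2 kcal/mol reaction energy in electronic energy between the separate, relaxed molecules of the two sides at ωB97M-V/def2-TZVP//B3LYP-D3(BJ)/def2-SVP in the gas phase. The climb to the saddle point is a barrier of 4.2 kcal/mol in electronic energy above the separated molecules at ωB97M-V/def2-TZVP//B3LYP-D3(BJ)/def2-SVP in the gas phase. Concerning that height, the blind forecast of 9.5 kcal/mol for the barrier in electronic energy above the separated molecules at ωB97M-V/def2-TZVP//B3LYP-D3(BJ)/def2-SVP in the gas phase came out 5.3 kcal/mol too high.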